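`CC[C:5](=[O:8])[CH-:2][N+:4]#[C:7]C1CC1`

A: The bond to make is C7-O8, and no bond has to break, in `CC[C:5](=[O:8])[CH-:2][N+:4]#[C:7]C1CC1>>CC[c:5]1[o:8][c:7](C2CC2)[n:4][cH:2]1`. C5-O8 drops to a single bond. C2-C5 gains double-bond character. C7-N4 is drawn triple on the left and stands in the ring on the right.

B: What sits on those atoms in the reactant?

A: C5 is the carbonyl carbon and carries the ethyl group, and O8 is its oxygen. C2 bears the formal minus charge, N4 bears the formal plus charge, and C7 carries the cyclopropyl group. The product drawn on the right holds a five-membered ring. The step drawn here, read from left to right, is a ring closure of a C-acyl nitrile ylide to an oxazole.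

B: How high is the saddle point on the way there? And how many numbers can that one saddle point carry?

A: Take the plainest number for a start. Unless something else is named, an energy here is an electronic energy at ωB97M-V/def2-TZVP on geometries from B3LYP-D3(BJ)/def2-SVP in the gas phase and a barrier is counted from the reactant at its lowest located minimum. The calculation gives a 1.2 kcal/mol barrier in electronic energy above the reactant at its lowest located minimum at ωB97M-V/def2-TZVP//B3LYP-D3(BJ)/def2-SVP in the gas phase.

B: Now put the vibrations in. What does the zero-point energy do?

A: The same saddle point now stands at a 0.9 kcal/mol barrier in electronic energy with zero-point energy above the reactant at its lowest located minimum at ωB97M-V/def2-TZVP//B3LYP-D3(BJ)/def2-SVP in the gas phase.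

B: And the enthalpy?

A: That step along the ladder brings a 0.4 kcal/mol barrier in enthalpy above the reactant at its lowest located minimum at ωB97M-V/def2-TZVP//B3LYP-D3(BJ)/def2-SVP in the gas phase.

B: Then the quantity people usually mean. The free energy of activation is the difference in Gibbs free energy between the transition state and the reactant, the quantity that enters the rate constant. Where does it stand?

A: Here we have a 1.7 kcal/mol barrier in free energy (harmonic, 1 atm) above the reactant at its lowest located minimum at ωB97M-V/def2-TZVP//B3LYP-D3(BJ)/def2-SVP in the gas phase.

B: And with the functional used for the geometries?

A: At B3LYP-D3(BJ)/def2-SVP in the gas phase, free energy (harmonic, 1 atm) in place of electronic energy moves the barrier, counted from the reactant at its lowest located minimum, by 0.5 kcal/mol: the two values count as about the same.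

B: What happens when the low modes get their own treatment?

A: That version of the free energy gives a 1.5 kcal/mol barrier in free energy (low modes after Grimme, 1 atm) above the reactant at its lowest located minimum at ωB97M-V/def2-TZVP//B3LYP-D3(BJ)/def2-SVP in the gas phase.

B: Does the standard state matter? Take both versions.

A: The harmonic one appears as a 1.7 kcal/mol barrier in free energy (harmonic, 1 M) above the reactant at its lowest located minimum at ωB97M-V/def2-TZVP//B3LYP-D3(BJ)/def2-SVP in the gas phase. The other one appears as a 1.5 kcal/mol barrier in free energy (low modes after Grimme, 1 M) above the reactant at its lowest located minimum at ωB97M-V/def2-TZVP//B3LYP-D3(BJ)/def2-SVP in the gas phase.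

B: Where does the step lead once the ring has closed?

A: The step ends with a reaction energy that comes to -46.9 kcal/mol in electronic energy between the minima at the two ends of the path at ωB97M-V/def2-TZVP//B3LYP-D3(BJ)/def2-SVP in the gas phase. It also carries a reaction energy that comes to -38.8 kcal/mol in electronic energy between the minima at the two ends of the path at B3LYP-D3(BJ)/def2-SVP in the gas phase.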